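Let us start with what the drawing tells us. The reactant is `C=C(/C=C\C)c1ccccc1F`, with labels `Fc1ccccc1[C:5](=[CH2:6])/[CH:2]=[CH:1]\[CH3:9]`. The fluorinated aryl ring sits on C5. C5 carries a terminal methylene, C6, through a double bond, and it is joined by a single bond to C2. C2 is double-bonded to C1, and C1 bears the methyl carbon C9, from which H9 hangs. In the product, `Fc1ccccc1/[C:5]([CH3:6])=[CH:2]/[CH:1]=[CH2:9]`, that hydrogen has moved. H9-C9 breaks and H9-C6 forms. Around them the carbon chain is redrawn: C9-C1 rises to a double bond, C1-C2 drops to a single bond, C2-C5 rises to a double bond, and C5-C6 drops to a single bond. C6 ends as a methyl group and C9 as a terminal methylene, while the aryl ring stays on C5 throughout.

What would one expect from the structures alone? The forecaster reasoned that the aryl ring would stay conjugated with the chain on both sides of the step, so that it should neither help nor hinder the shift. The forecaster judged that the exchange of one pair of alkenes for another should leave reactant and product close in energy, so the transition state should be central. The forecaster pictured the hydrogen as about equally shared between its two carbons there. It reasoned that the loss of the old bond and the making of the new one would run together, and that the path should pass through no intermediate, in one stage. The barrier was expected to be high, because the hydrogen would have to bridge a long distance between the two chain ends.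

Now we walk the path, and we need two conventions on the board. For the energies, what follows is electronic energy at B3LYP-D3(BJ)/def2-SVP in the gas phase wherever nothing else is named, with each barrier counted from the minimum at the reactant end of the path. For the bonding, by bond order is meant the Wiberg bond order in the IAO basis, by charge the IAO charge.

We look at the hydrogen near the reactant end of the stretch and ask where it stands between its two carbons: at 3% of the stretch of the path in which the bonds change the electronic energy at B3LYP-D3(BJ)/def2-SVP in the gas phase is 13.4 kcal/mol above the minimum at the reactant end of the path, with H9-C6 at 2.02 Å (bond order 0.05), H9-C9 at 1.11 Å (0.90).

The next thing to watch is the same pair of distances at the top of the profile. There, at 50% of that stretch the energy is 32.4 kcal/mol, with H9-C6 at 1.43 Å (bond order 0.46), H9-C9 at 1.43 Å (0.47).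

How high is that top? The path's own summit amounts to a 32.4 kcal/mol barrier in electronic energy above the minimum at the reactant end of the path at B3LYP-D3(BJ)/def2-SVP in the gas phase. Energies recomputed on the same geometries come out as a 36.6 kcal/mol barrier in electronic energy above the minimum at the reactant end of the path at ωB97M-V/def2-TZVP//B3LYP-D3(BJ)/def2-SVP in the gas phase.

On the height, the blind forecast of 36.0 kcal/mol for the barrier in electronic energy above the minimum at the reactant end of the path at B3LYP-D3(BJ)/def2-SVP in the gas phase lies 3.6 kcal/mol over the calculated value. Concerning the place of the saddle point, the blind forecast that the transition state would be central holds: judged by how far the bond changes have come, the transition state is central. The forecast that the path would run in one stage holds: the path runs in one stage. The sequence of the two bonds to H9: the forecast that the two bonds would change together along the path is left without a verdict here.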